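The forecaster's first thought on seeing `C[C:7]([CH:4]=[CH2:5])=[CH2:1].O=C[C:3]#[C:2]c1ccccc1>>C[C:7]1=[CH:4][CH2:5][C:3](C=O)=[C:2](c2ccccc2)[CH2:1]1` went to the aldehyde group on C3 and the methyl group on C7. As drawn, from left to right, this step is a Diels-Alder reaction with an alkyne as the dienophile. Turning an acyl group about its bond to the alkyne carbon can give more than one saddle point, and only one of them is given here, so its barrier is not shown to be the lowest; a check of eight reactions of amide, aldehyde, trifluoromethyl ketone and diester alkynes (b3lyp-d3bj with def2-svp, up to five starts each) found two to four, the two lowest about the same in height on six, close on two. Partner A is `[CH2:5]=[CH:4][C:7](=[CH2:1])C`, which bears C1, C4, C5 and C7, and partner B is `O=C[C:3]#[C:2]c1ccccc1`, which bears C2 and C3.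

Reading the drawing by hand: C1 is the methylene end joined to C7, which also carries the methyl group, and C5 is the methylene end joined to C4. C3 carries the aldehyde group and C2 carries the phenyl ring. Two bonds form, C1-C2 and C5-C3, and the product has a six-membered carbon ring. Around that ring the bookkeeping is simple: C5-C4 and C7-C1 each drop to a single bond, C4-C7 rises to a double bond, and the triple bond C3-C2 drops to a double bond.

The forecaster reasoned that the aldehyde group would polarise the triple bond and make C2 the electrophilic end. It expected the methyl group to raise the electron density most at C1. The forecaster argued that C1-C2 would be the shorter and more advanced bond at the transition state and that C5-C3 would lag. It judged that both new bonds would have the lengths typical of asynchronous transition states. The forecaster thought an alkyne partner would be less reactive than an alkene. It expected the phenyl group on C2 to add to the barrier. It expected the aldehyde group and the methyl group to take some of the barrier away. The forecaster mistakenly assumed that a barrier in electronic energy would sit only a little below one in free energy; in a bimolecular step like this it sits well below, because of the entropy lost as the partners come together. The forecaster concluded that the transition state would be early because the step would be exothermic and concerted.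

Now the calculation, beginning with the geometry. The saddle point has a single imaginary frequency of 391i cm-1, and the path has a single stage. The optimised structure shows a C5-C3 distance of 2.40 Å at the transition state. The forecast of 2.40 Å for C5-C3 came out exactly right, which counts as a hit. The other new bond shows a C1-C2 distance of 2.16 Å. The forecast of 2.15 Å for C1-C2 came out 0.01 Å too short, which counts as a hit. For scale, the ring at the far end of the reaction shows a C5-C3 distance of 1.51 Å at the product end of the path and a C1-C2 distance of 1.51 Å. The motion across the saddle point is worth a note too. Of the stretching of the two forming bonds in the imaginary mode, C1-C2 makes up 65%.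

Next comes the question of how far the bonding has moved. For this, charges are IAO charges and bond orders are Wiberg bond orders in the IAO basis, at B3LYP-D3(BJ)/def2-SVP. The two forming bonds show a bond order of 0.23 for C5-C3 at the transition state and a bond order of 0.36 for C1-C2. Partner B shows a bond order of 2.33 for C3-C2. Partner A shows a bond order of 1.61 for C5-C4, a bond order of 1.29 for C4-C7 and a bond order of 1.49 for C7-C1. C5-C3 has made 23% of its change in bond order, and C1-C2 has made 35% of its change in bond order. The two forming bonds have made 29% of their change in bond order on average. The blind forecast that the transition state would be early holds: the transition state is early.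

Now the frontier orbitals of the separate partners. Partner A has the HOMO of partner A at -6.4 eV at B3LYP-D3(BJ)/def2-SVP and the LUMO of partner A at -0.7 eV at B3LYP-D3(BJ)/def2-SVP. Partner B has the HOMO of partner B at -7.0 eV at B3LYP-D3(BJ)/def2-SVP and the LUMO of partner B at -2.4 eV at B3LYP-D3(BJ)/def2-SVP. Pairing them across the two molecules, the gap from the HOMO of partner B to the LUMO of partner A at B3LYP-D3(BJ)/def2-SVP, 6.3 eV, is larger than the gap from the HOMO of partner A to the LUMO of partner B at B3LYP-D3(BJ)/def2-SVP, 4.0 eV. Charge moves between the partners as well: partner A has given up 0.15 e of charge at the transition state, and partner B has taken up 0.15 e of charge at the transition state.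

Then the energies. The level is ωB97M-V/def2-TZVP//B3LYP-D3(BJ)/def2-SVP in the gas phase, the energies are given in electronic energy and a barrier is counted from the separated molecules, unless something else is named. The next thing to ask is what reaching the saddle-point geometry costs each partner. The 16.2 kcal/mol of electronic energy to distort partner A, the 14.8 kcal/mol of electronic energy to distort partner B and the electronic interaction energy of -15.9 kcal/mol between them add up to the barrier of 15.1 kcal/mol in electronic energy above the separated molecules at B3LYP-D3(BJ)/def2-SVP in the gas phase. Comparing the two partners, the electronic distortion energy of partner A at B3LYP-D3(BJ)/def2-SVP in the gas phase, 16.2 kcal/mol, is larger than that of partner B, 14.8 kcal/mol. Over the whole step the calculation has a reaction energy of -66.1 kcal/mol in electronic energy between the separate, relaxed molecules of the two sides at ωB97M-V/def2-TZVP//B3LYP-D3(BJ)/def2-SVP in the gas phase. A continuum medium is the next check. Going from the gas phase to the SMD (solvation model based on density) continuum model of toluene at B3LYP-D3(BJ)/def2-SVP, in electronic energy, moves the barrier, counted from the separated molecules, by 0.4 kcal/mol: the two values count as about the same. The polar medium comes after that. Going from the gas phase to the SMD (solvation model based on density) continuum model of acetonitrile at B3LYP-D3(BJ)/def2-SVP, in electronic energy, moves the barrier, counted from the separated molecules, by 0.2 kcal/mol: the two values count as about the same.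

Last comes the height of the barrier across the functionals. One set of structures, the saddle point and the minima on both sides as optimised at B3LYP-D3(BJ)/def2-SVP, gives a barrier in electronic energy above the separated molecules in the gas phase of 15.1 kcal/mol at B3LYP-D3(BJ)/def2-SVP, 19.1 kcal/mol at M06-2X/6-311+G(d,p), 13.2 kcal/mol at PBE0-D3(BJ)/def2-SVP, 21.5 kcal/mol at ωB97X-D/def2-TZVP and 20.4 kcal/mol at ωB97M-V/def2-TZVP. The blind forecast of 22.0 kcal/mol for the barrier in electronic energy above the separated molecules at ωB97M-V/def2-TZVP//B3LYP-D3(BJ)/def2-SVP in the gas phase came out 1.6 kcal/mol too high, which counts as a hit.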